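A: For `Fc1ccccc1[C:5]#[N+:9][S-:4].CO[C:3]#[CH:1]>>CO[c:3]1[c:5](-c2ccccc2F)[n:9][s:4][cH:1]1`, how much does the barrier depend on the level of theory?

B: Start with the bonds. Two have to form: C5-C3 and S4-C1. Nothing has to break outright. C5-N9 and C3-C1 are triple bonds on the left and ring bonds on the right.

Now look at the partners. The molecule `Fc1ccccc1[C:5]#[N+:9][S-:4]` holds the chain C5, N9, S4, with the formal plus charge on N9, the formal minus charge on S4 and the fluorophenyl group on C5. The molecule `[CH:1]#[C:3]OC` has the methoxy group on C3 and a hydrogen on C1. C5 joins C3 and S4 joins C1, so a five-membered ring closes, and that ring is the one in `COc1csnc1-c1ccccc1F`.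

As drawn, from left to right, this step is a 1,3-dipolar cycloaddition of a nitrile sulfide to an alkyne.

The saddle point and the minima on both sides were optimised at B3LYP-D3(BJ)/def2-SVP, and every other level here is a single point on those geometries. So there are two questions for you. How high is the barrier at each level? And how large is the shift from the geometry's own level to each of the others?

To fix the convention: the level is B3LYP-D3(BJ)/def2-SVP in the gas phase and the energies are given in electronic energy, unless something else is named; a barrier is counted from the separated molecules. The calculation starts from a barrier in electronic energy above the separated molecules at B3LYP-D3(BJ)/def2-SVP in the gas phase that comes to 7.9 kcal/mol.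

Now the single points, one level after another. The first yields a barrier in electronic energy above the separated molecules at B3LYP/6-31G(d)//B3LYP-D3(BJ)/def2-SVP in the gas phase that comes to 15.1 kcal/mol. With the same basis set and another functional, the calculation arrives at a barrier in electronic energy above the separated molecules at M06-2X/6-31G(d)//B3LYP-D3(BJ)/def2-SVP in the gas phase that comes to 11.5 kcal/mol. The remaining level brings a barrier in electronic energy above the separated molecules at ωB97X-D/def2-SVP//B3LYP-D3(BJ)/def2-SVP in the gas phase that comes to 11.4 kcal/mol.

The two ends of the path have their own energy difference, so take the reaction energies separately. The geometry's own level has a reaction energy in electronic energy between the separate, relaxed molecules of the two sides at B3LYP-D3(BJ)/def2-SVP in the gas phase that comes to -84.8 kcal/mol. The single points, in the same order, bring a reaction energy in electronic energy between the separate, relaxed molecules of the two sides at B3LYP/6-31G(d)//B3LYP-D3(BJ)/def2-SVP in the gas phase that comes to -78.7 kcal/mol. Then comes a reaction energy in electronic energy between the separate, relaxed molecules of the two sides at M06-2X/6-31G(d)//B3LYP-D3(BJ)/def2-SVP in the gas phase that comes to -88.8 kcal/mol. The list closes with a reaction energy in electronic energy between the separate, relaxed molecules of the two sides at ωB97X-D/def2-SVP//B3LYP-D3(BJ)/def2-SVP in the gas phase that comes to -91.7 kcal/mol.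

That leaves your second question, taken in the same order of levels. In electronic energy in the gas phase, the change from B3LYP-D3(BJ)/def2-SVP to B3LYP/6-31G(d)//B3LYP-D3(BJ)/def2-SVP raises the barrier, counted from the separated molecules, by 7.2 kcal/mol. Next, in electronic energy in the gas phase, the change from B3LYP-D3(BJ)/def2-SVP to M06-2X/6-31G(d)//B3LYP-D3(BJ)/def2-SVP raises the barrier, counted from the separated molecules, by 3.6 kcal/mol. And finally, in electronic energy in the gas phase, the change from B3LYP-D3(BJ)/def2-SVP to ωB97X-D/def2-SVP//B3LYP-D3(BJ)/def2-SVP raises the barrier, counted from the separated molecules, by 3.6 kcal/mol.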